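`COB(OC)[C@H:6]1[O:9][O:1][O:8][CH2:3]1`

The bonds to be made and broken all lie among C6, C3, O9, O1 and O8 in `COB(OC)[C@H:6]1[O:9][O:1][O:8][CH2:3]1>>[O:8]=[CH2:3].COB(OC)/[CH:6]=[O+:9]\[O-:1]`.

As drawn, from left to right, this step is a cycloreversion of a primary ozonide to a carbonyl oxide and a carbonyl compound.

The reactant is a five-membered ring of two carbons and three oxygens, and the oxygens form an unbroken chain: C6, O9, O1, O8, C3, and back to C6. Every bond in this ring is drawn single, and no atom bears a formal charge. C3 is a plain methylene carbon with two hydrogens. C6 carries one hydrogen and a boron atom outside the ring, and that boron holds two methoxy groups. As drawn, C6 is a stereocentre, with four different neighbours: hydrogen, boron, O9 and C3.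

Two ring bonds break: C6-C3, between the two carbons, and O1-O8, inside the oxygen chain. Cutting these two splits the ring into two pieces, one with C3 and O8, the other with C6, O9 and O1. No bond forms between atoms that were apart in the ring. C6-O9 rises to a double bond. O8-C3 rises to a double bond.

The piece with C3 and O8 is formaldehyde. The other piece is the carbonyl oxide, which has a new carbon-oxygen double bond at C6, a formal positive charge on O9 and a formal negative charge on O1, now the terminal atom of the chain. C6 bears its hydrogen and the boron with both methoxy groups, and it is no longer a stereocentre.

Both barriers count from the reactant at its lowest located minimum, at B3LYP-D3(BJ)/def2-SVP in the gas phase, with geometries and harmonic frequencies of that level; in this class one molecule passes through the saddle point.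

Zero-point energy is what a molecule's vibrations keep at absolute zero; a barrier takes in its change from starting point to saddle point.

The barrier goes from 16.0 kcal/mol in electronic energy to 14.4 kcal/mol with zero-point energy: by -1.6 kcal/mol.

In the 32 reactions counted for this class the median correction is -2.0 kcal/mol, four in five from -2.3 kcal/mol to -1.8 kcal/mol.

What to try on a further reaction of the class: take off 2.0 kcal/mol, allow a margin of 0.3 kcal/mol; at least four cases in five stayed inside that.

16.0 kcal/mol less 2.0 kcal/mol leaves 14.0 kcal/mol; computed: 14.4 kcal/mol; the gap, 0.4 kcal/mol, lies outside the margin.

How often such an estimate holds was counted on some computed cases of the class; for further cases it may hold less often.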